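The forecaster thought at once of a methyl group sliding from one end of a charged chain to the other. The structures invite that reading. In the reactant `[N+:3](=[CH2:6])=[CH:1][N:7]([CH2-:9])[CH3:4]`, N7 carries the methyl carbon C4, the methylene C9 with its formal negative charge, and C1. From C1 the chain runs on through N3, which bears the formal positive charge, to the terminal methylene C6. In the product `[N:3](/[CH2:6][CH3:4])=[CH:1]/[N:7]=[CH2:9]` neither formal charge is left. C4 now sits on C6 as the end of an ethyl group.

The bookkeeping can be read straight off the drawings. C4-N7 breaks and C6-C4 forms. C9-N7 rises to a double bond, and C6-N3 drops to a single bond.

The forecaster pictured the migrating carbon as roughly flat at the top of the path, with a partial bond to each partner. It reasoned that the old bond to nitrogen would be stretched but still there. The new bond to C6 was expected to be the longer of the two, since the forecaster argued that bonds between two carbons run longer than bonds from carbon to nitrogen. On the position of the saddle point the forecaster reasoned in two directions. Quenching both charges should release energy, and that would pull the transition state toward the reactant side. Against this, the forecaster argued that a methyl group must invert and give up its old bond before it gets the new one, so that the transition state could not come very soon. It concluded that the saddle point would be central. For the barrier the forecaster thought that moving a carbon with both bonds partly made should cost a good deal. It also reasoned that the charged starting material would lie high in energy and that the cyclic arrangement would help, so the forecaster expected a lower figure than for alkyl shifts in neutral molecules.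

Now the calculation, starting with the geometry. The optimised saddle point has a single imaginary frequency of 487i cm-1, and the path search reports that the path has a single stage. The bond to be given up starts as C4-N7 measuring 1.47 Å at the reactant end of the path. At the top of the path the optimised structure has C4-N7 measuring 2.11 Å at the transition state. On this distance, the forecast of 2.00 Å for C4-N7 came out 0.11 Å too short, which counts as a hit. The new contact appears as C6-C4 measuring 2.44 Å, on its way to C6-C4 measuring 1.53 Å at the product end of the path. The blind forecast of 2.25 Å for C6-C4 at the transition state came out 0.19 Å too short.

How far along is each bond in electronic terms? A word on the measures: the bond orders are of Wiberg's kind, in the IAO basis and the charges are IAO charges, at B3LYP-D3(BJ)/def2-SVP. By that count C4-N7 stands at 58% of its change in bond order at the transition state, while C6-C4 stands at 33% of its change in bond order. For the pair, on average the two forming and breaking bonds stand at 45% of their change in bond order. As to where the transition state lies, the blind forecast that the transition state would be central holds: the saddle point is central.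

That leaves the energies, and the convention is this: energies are given in electronic energy at ωB97M-V/def2-TZVP//B3LYP-D3(BJ)/def2-SVP in the gas phase, unless something else is named, and a barrier is counted from the minimum at the reactant end of the path. The step ends with a reaction energy of -46.1 kcal/mol in electronic energy between the minima at the two ends of the path at ωB97M-V/def2-TZVP//B3LYP-D3(BJ)/def2-SVP in the gas phase. To get there the molecule has to pass a 40.0 kcal/mol barrier in electronic energy above the minimum at the reactant end of the path at ωB97M-V/def2-TZVP//B3LYP-D3(BJ)/def2-SVP in the gas phase. For the height of the climb, the blind forecast of 28.0 kcal/mol for the barrier in electronic energy above the minimum at the reactant end of the path at ωB97M-V/def2-TZVP//B3LYP-D3(BJ)/def2-SVP in the gas phase came out 12.0 kcal/mol too low.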